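Both chlorine atoms of this open carbon chain sit at one end and the methyl group at the other: `Cl[C:9](/[CH:3]=[CH:4]\[CH:1]=[CH:6]/[CH3:11])=[CH:5]\Cl>>Cl/[C:9](=[CH:3]/[CH:4]=[CH:1]\[CH:6]=[CH2:11])[CH2:5]Cl`. On the left, C11 is the methyl carbon and carries H11 beside two further hydrogens; it is joined to C6. At the far end, C5 bears one chlorine and one hydrogen, and its neighbour C9 bears the second chlorine. C6, C1, C4 and C3 each carry one hydrogen and no other group, so the only substituents on the chain are the methyl group and the two chlorine atoms. The chain runs C11, C6, C1, C4, C3, C9, C5, seven carbon atoms in all, with double bonds drawn at C6-C1, C4-C3 and C9-C5 and single bonds at C11-C6, C1-C4 and C3-C9.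

The step drawn here, read from left to right, is a [1,7]-sigmatropic hydrogen shift.

On the right, the former H11 stands on C5, which now carries two hydrogens and a chlorine, and C11 has become a methylene end. H11-C11 breaks and H11-C5 forms. C11-C6, C1-C4 and C3-C9 each rise to a double bond, while C6-C1, C4-C3 and C9-C5 each drop to a single bond. No ring forms and no bond to chlorine changes as drawn: C9 keeps its chlorine and C5 keeps its own.

The path has a single stage. In the numbers that come, the level is B3LYP-D3(BJ)/def2-SVP in the gas phase and the energies are given in electronic energy, unless something else is named; a barrier is counted from the minimum at the reactant end of the path. Likewise, the charges are IAO charges and the bond orders are of Wiberg's kind, in the IAO basis. The atom to watch along the path is H11, between C11 and C5: at 2% of the stretch of the path in which the bonds change the electronic energy at B3LYP-D3(BJ)/def2-SVP in the gas phase is 5.6 kcal/mol above the minimum at the reactant end of the path, with H11-C5 at 1.94 Å (bond order 0.05), H11-C11 at 1.10 Å (0.88). Where on the way does the transition state lie? The transition state lies at 35% of the stretch of the path in which the bonds change. How high does it stand? The calculation finds a barrier in electronic energy above the minimum at the reactant end of the path at B3LYP-D3(BJ)/def2-SVP in the gas phase that comes to 19.6 kcal/mol. Beside it stands a barrier in electronic energy above the minimum at the reactant end of the path at ωB97M-V/def2-TZVP//B3LYP-D3(BJ)/def2-SVP in the gas phase that comes to 27.2 kcal/mol. How far have the bond changes come at that point? Judged by how far the bond changes have come at the transition state, 51% on average (under 40% early, over 60% late), the transition state is central; the per cent of the stretch says where it lies on the way, which is another measure.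

The same pair, H11-C5 and H11-C11, is the one to read again: at 95% of the stretch of the path in which the bonds change the electronic energy at B3LYP-D3(BJ)/def2-SVP in the gas phase is 8.2 kcal/mol above the minimum at the reactant end of the path, with H11-C5 at 1.10 Å (bond order 0.87), H11-C11 at 2.00 Å (0.05). The point at 95% of that stretch is not the path's end: its energy stands 4.7 kcal/mol above the minimum at the product end of the path. The step comes with a reaction energy in electronic energy between the minima at the two ends of the path at B3LYP-D3(BJ)/def2-SVP in the gas phase that comes to 3.5 kcal/mol.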